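`COC[CH2:6][NH:2][CH:7]=O`

A formyl group sits on N2 and a methoxymethyl group sits on C6 in the reaction `COC[CH2:6][NH:2][CH:7]=O>>[H]/[N:2]=[CH:6]\COC.O=[CH2:7]`. The class of this step gathers steps that start from one molecule, drawn from two public data sets and recomputed at one level, in each of which, as here, a carbon-hydrogen bond forms, a carbon-hydrogen bond breaks, a carbon-nitrogen bond breaks and a carbon-nitrogen single bond becomes a double bond. The sorting looks at the changing bonds and at which of them share an atom, at nothing beyond in the molecule; the members hold up to 10 non-hydrogen atoms.

What is the reactant? It is a formamide with a methoxyethyl chain on its nitrogen. C7 bears the carbonyl oxygen and one hydrogen and is joined to N2. N2 holds one hydrogen and links C7 to C6. C6 is a methylene carbon, and H6 is one of its two hydrogens. The chain ends in an ether oxygen with a methyl group.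

Which bonds change? C6-H6 breaks and C7-H6 forms. N2-C7 breaks, and one molecule becomes two. At the saddle point the reacting atoms C6, H6, C7 and N2 form a ring of four atoms.

What is new on the right of the arrow? One product is an imine: C6-N2 rises to a double bond, C6 now bears one hydrogen beside the methoxymethyl group, and N2 bears a single hydrogen. The other product is formaldehyde: C7 now bears the former H6 and its original hydrogen beside the carbonyl oxygen.

The two barriers are taken from the minimum at the reactant end of the path; one level serves throughout, B3LYP-D3(BJ)/def2-SVP, for geometries and harmonic frequencies too; free energies are for an ideal gas at 1 atm, 298.15 K; in this class one molecule passes through the saddle point. To the electronic barrier are added the changes in zero-point energy and thermal enthalpy and the entropy term, which is minus the temperature times the change in entropy. The electronic barrier of this step, 88.6 kcal/mol, becomes 84.5 kcal/mol in free energy: the correction amounts to -4.1 kcal/mol. 83 of this class's steps give a median correction of -3.5 kcal/mol; their middle four fifths span -5.1 kcal/mol to -2.4 kcal/mol; the step told here lies inside that range. A margin of 1.6 kcal/mol around the electronic barrier less 3.5 kcal/mol took in at least four in five of these steps: keep it for a further step. For this step the median correction gives 85.1 kcal/mol, the computed barrier 84.5 kcal/mol: a gap of 0.6 kcal/mol, inside the margin.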